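How high is the barrier that holds the saturated ring of this molecule in its starting shape? Here is the drawing: `[NH:9](O)[C:7](=[O:11])[C@@H:5]1[CH2:2][CH2:10][C@@H:6]([CH2:1][CH2:3]1)[C:8](Nc1c2c([nH]n1)cc(-c1cc(OC)ccc1)cc2)=[O:4]`. The moving part is the all-carbon ring C6-C1-C3-C5-C2-C10. C6 carries the amide carbon C8, which bears O4 and whose nitrogen leads to an indazole with a methoxyphenyl group on its benzene ring. Across the ring, C5 carries C7 of a hydroxamic acid, with H9 on its nitrogen. No bond forms or breaks: this is a cyclohexane ring moving out of its chair. In the chair, C8 on C6 is axial and C7 on C5 is equatorial. The path starts from this chair, which need not be the lower one. The neural network potential OrbMol v2 produced the geometries and energies.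

The forecaster saw an axial group and an equatorial group on carbons facing each other across the ring, which marked the cis arrangement. With no quaternary carbon and no doubly bonded atom in the ring, the forecaster placed the barrier near that of parent cyclohexane, a cost paid mainly in eclipsed bonds and opened ring angles as the ring passed through a half-chair-like transition state. The axial carbonyl carbon on C6 was judged to carry some gauche strain against the axial hydrogens on C3 and C2, though the flat amide could turn its face away. That strain was expected to ease as the ring flattened and the amide tilted outward, trimming the barrier a little. The equatorial hydroxamic acid on C5 was thought to stay out of the way, as the ring could place its eclipsing away from the substituted carbons. The forecaster allowed that the twist-boat end could bring the polar groups together in a hydrogen bond, though they seemed too far apart at the transition state to help much. The overall call was a barrier slightly below that of the parent ring.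

Now the calculation, starting with the ring itself. The ring begins as a chair and ends as a boat-like form. At the saddle point the ring's puckering amplitude comes to 0.58 Å; it is 0.55 Å in the chair and 0.73 Å in the boat-like form. The arms move along with the ring. A turn about C8-C6 comes with the motion, and C5-C7 turns as well on the way. The pair to watch between the arms is H9 on the hydroxamic acid nitrogen and O4 on the amide carbonyl. At the transition state the distance H9···O4 measures 1.9 Å; it is 3.4 Å in the chair and 1.9 Å in the boat-like form. The guess that the polar groups would be too far apart at the transition state did not hold: they are already at hydrogen-bonding distance there. Numbers mean gas-phase electronic energy, measured from the starting minimum, if nothing else is said. The path climbs over a barrier of 4.5 kcal/mol in electronic energy. The path began from a single starting conformer. The forecast of 10.0 kcal/mol for the barrier in electronic energy came out 5.5 kcal/mol too high. The potential approximates ωB97M-V with def2-TZVPD. The same step carries 6.2 kcal/mol as the free energy of activation at 298 K (low modes treated after Grimme). The end minus the start is 0.7 kcal/mol in electronic energy, too little to call one the lower. In free energy at 298 K the end lies at 2.2 kcal/mol against the start. The step stops before the inverted chair, which was not calculated.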